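You asked what this rhodium complex does in one step, and the answer starts with the drawing: `[Rh+2:1]<-1<-2<-3<-4(<-[n:4]5c(-c6ccc(cc6)C)cc(-c6ccoc6)cc5-c5[cH:5]csc5)(<-[c]5(C)[c]1([c]4([c]3(C)[c-]52C)C)C)[O:3]C(C)=[O:2]>>[Rh+2:1]<-1<-2<-3<-45(<-[n:4]6c(cc(cc6-c6[c:5]5csc6)-c5ccoc5)-c5ccc(C)cc5)(<-[O:3]=C([OH:2])C)<-[c]5(C)[c]4([c]3([c-]1([c]25C)C)C)C`

Begin at the methyl group on the outer end of the benzene ring, and follow that ring inward to the pyridine that carries it. The same pyridine bears a furan on the carbon opposite its nitrogen, and on the other side of that nitrogen it bears a thiophene. Inside the thiophene, next to the junction with the pyridine, sits C5 with H5 on it. The sulfur of that ring is bonded only to its two ring carbons. Walk on through the pyridine to N4, and you reach the metal.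

The origin of both geometries and energies is OrbMol v2, a neural network potential. An arrow in the drawing marks a ligand atom that lends electrons to the metal, and neighbouring carbons with arrows are held side-on as one unit. Read that way, N4 sits on Rh1 in both forms. At the start Rh1 bears pentamethylcyclopentadienyl and acetate. O3 is the acetate oxygen on the metal, and O2 is its partner on the same carbon. In the drawing Rh1-C5 and H5-O2 form while C5-H5 breaks. What happens here is a carbon-hydrogen cleavage at rhodium in which a bound carboxylate takes the hydrogen. At the end, N4 and C5 hold the metal in a ring that runs through the pyridine and the thiophene, and the acid stays on through O3.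

The drawing leaves the shape open. How near does C5 stand to the metal before anything happens? At the start C5 touches Rh1, although the drawing gives no bond. Rh1-C5 goes from 2.65 Å at the start to 2.22 Å at the saddle and to 2.03 Å at the end. How far along is the hydrogen on its way across? C5-H5 goes from 1.08 Å at the start to 1.30 Å in the transition state. H5-O2 is 1.34 Å in the transition structure and 0.99 Å at the end. Does it travel in a straight line from carbon to oxygen? The angle C5-H5-O2 measures 170° at the transition state. Does the acetate keep its hold on the metal throughout? Rh1-O3 is 2.11 Å at the saddle, against 2.05 Å at the start and 2.19 Å at the end. What angle does the new ring make at the metal? At the saddle point the angle N4-Rh1-C5 is 78°, at the end 79°. And what angle do the oxygen and the carbon span there? The angle O3-Rh1-C5 is 97° at the transition state.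

Now the energies. OrbMol v2 was fitted to ωB97M-V/def2-TZVPD, and a small network taught at this level on like steps corrected its electronic energies. The whole is a singly charged cation, taken without a counterion. The measure is gas-phase electronic energy, from the starting form. The step has to cross a 6.1 kcal/mol barrier. A single initial conformer underlies the barrier. The barrier is counted from the form with a free carboxylate arm, not from the chelate. Counted from the start, the final form is 9.4 kcal/mol lower. The end form faces a return barrier of 15.5 kcal/mol. Electronic energies contain no zero-point energy, while a hydrogen moves in this step.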